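`FC(F)(F)[C:1]([O:8][CH2:3][C:7](Cl)=[CH2:4])=[NH:5]`

The bond to be made is N5-C4 and the bond to be broken is O8-C3 in the reaction `FC(F)(F)[C:1]([O:8][CH2:3][C:7](Cl)=[CH2:4])=[NH:5]>>FC(F)(F)[C:1](=[O:8])[NH:5][CH2:4][C:7](Cl)=[CH2:3]`. As drawn, from left to right, this step is a [3,3]-sigmatropic rearrangement of an allylic imidate to an amide (the Overman type). On the left stands the imidate: C1 carries a trifluoromethyl group, a single bond to O8 and a double bond to N5, and N5 bears one hydrogen. O8 is joined to the methylene carbon C3, which is joined to C7. C7 carries a chlorine atom and a double bond to the terminal methylene carbon C4. The atoms N5, C1, O8, C3, C7 and C4 form an open chain in this molecule, and the new bond joins the two ends of that chain. On the right stands the amide: its carbonyl carbon C1 bears the trifluoromethyl group, O8 and N5, and N5 bears one hydrogen and the methylene carbon C4. In this molecule C3 is the terminal methylene carbon. At the amide end of the chain, C1-O8 rises to a double bond and N5-C1 drops to a single bond. At the allyl end, C3-C7 rises to a double bond and C7-C4 drops to a single bond. A reaction energy is the difference between the reactant and the product, each at its lowest located minimum; only the level of the energy changes: the geometries are those of B3LYP-D3(BJ)/def2-SVP; all energies are electronic energies in the gas phase. At B3LYP-D3(BJ)/def2-SVP this step's reaction energy is -19.8 kcal/mol; at B3LYP-D3(BJ)/def2-TZVP it is -18.4 kcal/mol: the reaction energy shifts by +1.4 kcal/mol. For this class (279 counted steps), shifts run from +0.6 kcal/mol to +2.5 kcal/mol in eight cases of ten, with a median of +1.6 kcal/mol; among those counted, this step lies inside that span. For a further step of this class, add 1.6 kcal/mol to its reaction energy at B3LYP-D3(BJ)/def2-SVP to estimate the one at B3LYP-D3(BJ)/def2-TZVP, allowing 1.0 kcal/mol (how far the span above reaches from its median); what the margin covers is the shift's spread among the counted steps, not the error of either level. Applied to this step, the rule turns -19.8 kcal/mol into -18.2 kcal/mol (plus 1.6 kcal/mol); the calculation at B3LYP-D3(BJ)/def2-TZVP has -18.4 kcal/mol; the difference, 0.2 kcal/mol, is inside the margin.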